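I stand at the reactant end of the path, with two molecules in hand. The step as drawn is `CC[CH:8]=[N+:3]=[N-:9].c1coc([C:2]#[CH:7])n1>>CC[C@@H:8]1[N:3]=[N:9][CH:7]=[C:2]1c1ncco1`. The step drawn here, read from left to right, is a 1,3-dipolar cycloaddition of a diazo compound to an alkyne.

I read the left side. C8 carries one hydrogen and an ethyl group, and it is double-bonded to N3. N3 is double-bonded to N9. N3 bears the formal plus charge, N9 the formal minus. That makes a chain of three atoms: C8, N3, N9.

Now the second molecule. C2 and C7 share a triple bond. C7 carries a hydrogen. C2 carries a five-membered ring with one oxygen and one nitrogen in it, and the ring carbon that holds C2 lies between those two atoms.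

Now the right side. C8 is bonded to C2, so that bond is new. N9 is bonded to C7, so that bond is new too. Two bonds form: C8-C2 and N9-C7. The atoms C8, N3, N9, C7 and C2 make a five-membered ring in the drawing. C8-N3 drops to a single bond. C2-C7 drops from triple to double. The ethyl group stays on C8. The ring with oxygen and nitrogen stays on C2. C8 now holds four different groups.

That settles the drawing. I fix my terms next. Energies are given in electronic energy at B3LYP-D3(BJ)/def2-SVP in the gas phase, unless something else is named, and a barrier is counted from the complex of the two partners. By bond order is meant the Wiberg bond order in the IAO basis.

I take C8 and C2 as one pair, N9 and C7 as the other. How far apart do they stand near the start of the stretch, and what is the energy there? At 2% of the stretch of the path in which the bonds change the electronic energy at B3LYP-D3(BJ)/def2-SVP in the gas phase is 5.8 kcal/mol above the complex of the two partners, with C8-C2 at 2.66 Å (bond order 0.06), N9-C7 at 2.66 Å (0.06).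

Where does the transition state lie? The transition state comes at 33% of the stretch of the path in which the bonds change.

How high is the climb to it? The calculation gives a barrier of 11.1 kcal/mol in electronic energy above the complex of the two partners at B3LYP-D3(BJ)/def2-SVP in the gas phase. Next to it stands a barrier of 12.7 kcal/mol in electronic energy above the complex of the two partners at ωB97M-V/def2-TZVP//B3LYP-D3(BJ)/def2-SVP in the gas phase.

How far have C8-C2 and N9-C7 come in bond order at that saddle point? The two forming bonds have made 24% of their change in bond order at the transition state, on average: by that measure (under 40% early, over 60% late) it is early; where it lies on the way, in per cent of the stretch, is another measure.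

Along the path the bonds change in one stage.

I go on to the far side of the stretch and read C8-C2 and N9-C7 once more. At 99% of the stretch of the path in which the bonds change the electronic energy at B3LYP-D3(BJ)/def2-SVP in the gas phase is 45.7 kcal/mol below the complex of the two partners, with C8-C2 at 1.56 Å (bond order 0.97), N9-C7 at 1.52 Å (1.04).

The point at 99% of that stretch is not the path's end: its energy stands 11.1 kcal/mol above the minimum at the product end of the path. The step comes with a -56.8 kcal/mol reaction energy in electronic energy between the minima at the two ends of the path at B3LYP-D3(BJ)/def2-SVP in the gas phase.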